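`CC(C)/[CH:8]=[N+:4](/C)[CH2-:3].OC[C:1]#[CH:9]`

Five atoms make up the ring in which the bonds change: C8, N4 and C3 in one partner, C1 and C9 in the other. Take only what the drawing shows, and start from it: `CC(C)/[CH:8]=[N+:4](/C)[CH2-:3].OC[C:1]#[CH:9]>>CC(C)[C@@H:8]1[N:4](C)[CH2:3][CH:9]=[C:1]1CO`. The step drawn here, read from left to right, is a 1,3-dipolar cycloaddition of an azomethine ylide to an alkyne.

Take the left partner, `[CH2-:3]/[N+:4](C)=[CH:8]\C(C)C`. C8 carries a hydrogen and an isopropyl group and is double-bonded to N4. N4 carries a methyl group and the formal positive charge. C3 is a methylene end with the formal negative charge. Now the right partner, `[CH:9]#[C:1]CO`. C1 and C9 share a triple bond; C1 carries the hydroxymethyl group and C9 carries a hydrogen.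

The right side of the arrow shows `CC(C)[C@H:8]1[C:1](CO)=[CH:9][CH2:3][N:4]1C`, which holds a ring of five atoms with one nitrogen in it. Reading across the arrow, two bonds form: C8-C1 and C3-C9. C8-N4 drops to a single bond. C1-C9, a triple bond on the left, stands as a double bond on the right. The formal charges on N4 and C3 are gone on the right, and C8 is drawn as a stereocentre. N4 keeps its methyl group and stands between C3 and C8 in the ring.

Energies and distances come from the calculation alone, on these terms. Unless something else is named, an energy here is an electronic energy at B3LYP-D3(BJ)/def2-SVP in the gas phase and a barrier is counted from the complex of the two partners. The bond orders are of Wiberg's kind, in the IAO basis.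

How wide are the gaps between C8 and C1 and between C3 and C9 near the start of the stretch? The point at 1% of the stretch of the path in which the bonds change has an electronic energy at B3LYP-D3(BJ)/def2-SVP in the gas phase of 1.6 kcal/mol above the complex of the two partners, with 2.84 Å for C8-C1 (bond order 0.07), 2.77 Å for C3-C9 (0.09).

Where does the transition state lie? The transition state is reached at 24% of the stretch of the path in which the bonds change.

How far have C8-C1 and C3-C9 come there? The two forming bonds have made 18% of their change in bond order at the transition state, on average: by that measure (under 40% early, over 60% late) it is early; where it lies on the way, in per cent of the stretch, is another measure.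

How high is that point? The calculation finds a 3.2 kcal/mol barrier at B3LYP-D3(BJ)/def2-SVP in the gas phase, in electronic energy, above the complex of the two partners. Beside it stands a 4.6 kcal/mol barrier at ωB97M-V/def2-TZVP//B3LYP-D3(BJ)/def2-SVP in the gas phase, in electronic energy, above the complex of the two partners.

As for the shape of the path, along the path the bonds change in one stage.

How close do C8 and C1, and C3 and C9, stand further along? The point at 75% of the stretch of the path in which the bonds change has an electronic energy at B3LYP-D3(BJ)/def2-SVP in the gas phase of 33.0 kcal/mol below the complex of the two partners, with 2.03 Å for C8-C1 (bond order 0.74), 1.73 Å for C3-C9 (0.89). The path goes on beyond the point at 75% of that stretch: the energy there is still 44.0 kcal/mol above the minimum at the product end of the path. The calculation gives a -77.0 kcal/mol reaction energy at B3LYP-D3(BJ)/def2-SVP in the gas phase, in electronic energy, between the minima at the two ends of the path.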